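What sits on the reacting atoms in `N#Cc1ccc(/[CH:8]=[CH:7]\[CH2:3][N:4]=[N+:9]=[N-:2])cc1>>N#Cc1ccc([C@H:8]([CH:7]=[CH2:3])[N:2]=[N+:9]=[N-:4])cc1`? As drawn, from left to right, this step is a [3,3]-sigmatropic shift of an allylic azide (Winstein rearrangement).

C8 bears one hydrogen and a benzene ring with a cyano group para to it. C7 bears one hydrogen and is joined to C8 by a double bond, drawn with the ring and C3 cis. C3 is a methylene group that carries the azide through N4. The azide chain runs N4, N9, N2, with the positive formal charge on N9 and the negative one on the terminal N2.

Which bonds change between these atoms? N2-C8 forms, joining the terminal nitrogen of the azide to the carbon that bears the ring. N4-C3 breaks, releasing the nitrogen that was bound to the methylene carbon. C7-C8 drops to a single bond, and C3-C7 rises to a double bond.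

What is new in the product? C8 is now a stereocentre that bears the azide through N2, and N4 is the negatively charged end of the chain. C7 and C3 form a terminal vinyl group on C8.

Electronic energies in the gas phase, barriers from the reactant at its lowest located minimum; both levels on geometries from B3LYP-D3(BJ)/def2-SVP. At B3LYP-D3(BJ)/def2-SVP this step's barrier is 26.9 kcal/mol, at B3LYP-D3(BJ)/def2-TZVP 24.5 kcal/mol: a move by -2.4 kcal/mol. The class's own record, 71 steps computed alike: a median move of -2.2 kcal/mol, eight of ten from -2.6 kcal/mol to -1.6 kcal/mol: this step lies inside that span. The barrier at B3LYP-D3(BJ)/def2-TZVP of a next step computed alike is estimated by its barrier at B3LYP-D3(BJ)/def2-SVP with the class's median added, give or take 0.6 kcal/mol: in the class itself that held for eight of ten or more of the steps. This step itself: 26.9 kcal/mol at B3LYP-D3(BJ)/def2-SVP against 24.5 kcal/mol at B3LYP-D3(BJ)/def2-TZVP, 2.4 kcal/mol apart; with the median added 24.7 kcal/mol, 0.2 kcal/mol apart: within the allowance. This step is not among the 71 steps counted.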